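`COC(=O)C[N+:7](=[CH2:5])[O-:2].FC(F)C[C:6]#[CH:8]>>COC(=O)C[N:7]1[CH2:5][C:6](CC(F)F)=[CH:8][O:2]1`

`CC[N+:7](=[CH2:5])[O-:2].FC(F)C[C:6]#[CH:8]>>CC[N:7]1[CH2:5][C:6](CC(F)F)=[CH:8][O:2]1`

The pair shown is made of two reactions of a single class: from left to right as drawn, a 1,3-dipolar cycloaddition of a nitrone to an alkyne each time.

The single change between the two structures lies in the group on N7: the (methoxycarbonyl)methyl member carries a (methoxycarbonyl)methyl group there, the ethyl member an ethyl group. The left-hand side of each reaction holds two molecules. One is a nitrone, in which N7 is double-bonded to the methylene carbon C5 and single-bonded to O2, with a formal positive charge on N7 and a formal negative charge on O2. The other, common to both members, is an alkyne with the triple bond C6-C8, a difluoroethyl chain on C6 and a hydrogen on C8. The right-hand side holds one molecule, with a ring of five atoms in the sequence N7, C5, C6, C8, O2 and no formal charges. Two bonds are new on the right: C5-C6 and O2-C8. The double bond C5-N7 drops to a single bond, and the triple bond C6-C8 is a double bond on the right. The varied group stands on N7 on both sides, directly on an atom whose bonds change. In the (methoxycarbonyl)methyl member, the ester group is attached through one methylene carbon to N7; in the ethyl member, a methyl group occupies that place.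

What is compared throughout is the electronic reaction energy in the gas phase; which member has the lower, that is the more negative, reaction energy is said only for differences above 1.0 kcal/mol; the four numbers rest on the structures optimised at B3LYP-D3(BJ)/def2-SVP; for both members the reaction energy is taken between the separate, relaxed molecules of the two sides, right-hand side less left-hand side.

The reaction energies at B3LYP-D3(BJ)/def2-SVP are -57.3 kcal/mol (the (methoxycarbonyl)methyl member) and -51.2 kcal/mol (the ethyl member): the (methoxycarbonyl)methyl member is lower in reaction energy by 6.1 kcal/mol.

At ωB97M-V/def2-TZVP the reaction energy of the (methoxycarbonyl)methyl member is -54.7 kcal/mol and that of the ethyl member -50.7 kcal/mol, so that the (methoxycarbonyl)methyl member lies 4.0 kcal/mol lower.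

The difference, the ethyl member's reaction energy less the (methoxycarbonyl)methyl member's, is what a formal exchange would cost or give: the ethyl member's reaction forwards together with the (methoxycarbonyl)methyl member's backwards.

The step from B3LYP-D3(BJ)/def2-SVP to ωB97M-V/def2-TZVP changes the reaction energy of the (methoxycarbonyl)methyl member by +2.6 kcal/mol and that of the ethyl member by +0.5 kcal/mol: the difference goes from +6.1 kcal/mol to +4.0 kcal/mol, a change of 2.1 kcal/mol.

In this class, where 293 pairs of 297 reactions are counted, 0.7 kcal/mol is the median size of a difference's change, 0.9 kcal/mol that of a reaction energy's shift; in eight pairs out of ten the change is 1.9 kcal/mol or less; 188 pairs can be ranked at B3LYP-D3(BJ)/def2-SVP, and at ωB97M-V/def2-TZVP the ranking is unchanged in 174, reversed in none and lost, as too close, in 14; this pair is part of that count.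

For a pair of the class that was not counted, take the difference at ωB97M-V/def2-TZVP to be its value at B3LYP-D3(BJ)/def2-SVP: within 1.9 kcal/mol of that value eight times out of ten; the lower member stays the lower in 174 of 188 pairs that can be ranked; the 0.7 kcal/mol of a difference compares with 0.9 kcal/mol for a reaction energy on its own: larger, though not double; the counts compare one setting with the other and give no verdict on either level.

Held against that rule, this pair's difference changes by 2.1 kcal/mol, outside the rule's 1.9 kcal/mol; at B3LYP-D3(BJ)/def2-SVP as at ωB97M-V/def2-TZVP, the lower reaction energy belongs to the (methoxycarbonyl)methyl member.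

How often such an estimate holds was counted on some computed cases of the class; for further cases it may hold less often.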